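`CS[C:3](=[S:8])[O:5][C:9](C)(C(F)(F)F)[CH3:6]>>CS[C:3]([SH:8])=[O:5].C[C:9](C(F)(F)F)=[CH2:6]`

`CS[C:3](=[S:8])[O:5][C:9](C)(C(C)=O)[CH3:6]>>CS[C:3]([SH:8])=[O:5].CC(=O)[C:9](C)=[CH2:6]`

The two reactions shown share their class: either one, taken from left to right as drawn, is a Chugaev elimination.

Both reactions share one layout of reacting atoms, with one molecule on the left-hand side and two on the right-hand side. On the left-hand side, C3 is double-bonded to S8 and single-bonded to O5 and to a sulfur carrying a methyl group. O5 links C3 to C9, a carbon with no hydrogen on it. C9 carries two methyl groups and the group that varies, and H6 sits on C6, the carbon of one of those methyl groups. The right-hand side holds two separate molecules: one built around C3 and an alkene built around C6 and C9. H6-S8 forms, while H6-C6 breaks and C9-O5 breaks. C6-C9 rises to a double bond, O5-C3 rises to a double bond, and C3-S8 drops to a single bond. One group is changed between the two reactions. The trifluoromethyl member has a trifluoromethyl group on C9, and the acetyl member has an acetyl group there, attached through its carbonyl carbon. On the left-hand side, that group stands on C9, an atom whose bonds change, and one bond away from O5 and C6. On the right-hand side, it stands on C9 again, at one end of the new double bond.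

Reaction energies are ranked with their signs, the more negative being the lower, and not ranked at 1.0 kcal/mol or less apart; gas phase and electronic energy are common to the four reaction energies; either member's reaction energy is a difference between the separate, relaxed molecules of the two sides: right-hand side less left-hand side; the same structures, those optimised at B3LYP-D3(BJ)/def2-SVP, are used at both levels.

At B3LYP/def2-SVP the reaction energy of the trifluoromethyl member is 5.7 kcal/mol and that of the acetyl member 3.5 kcal/mol; the two differ by 2.2 kcal/mol, with the acetyl member the lower.

The trifluoromethyl member's reaction energy at B3LYP-D3(BJ)/def2-SVP amounts to 13.1 kcal/mol, the acetyl member's to 12.1 kcal/mol: too close to call, the difference being 1.0 kcal/mol.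

On paper, the acetyl member's reaction forwards and the trifluoromethyl member's backwards add up to an exchange, whose energy is the acetyl member's reaction energy less the trifluoromethyl member's.

From B3LYP/def2-SVP to B3LYP-D3(BJ)/def2-SVP, +7.4 kcal/mol is the shift of the trifluoromethyl member's reaction energy and +8.6 kcal/mol that of the acetyl member's; that takes the difference from -2.2 kcal/mol to -1.0 kcal/mol: a change of 1.2 kcal/mol.

The count for this class covers 75 pairs built from 92 reactions: 1.0 kcal/mol is the median size of a difference's change, 6.9 kcal/mol that of a reaction energy's shift; in eight pairs out of ten the change is 1.8 kcal/mol or less; a lower member is named at B3LYP/def2-SVP in 62 pairs; at B3LYP-D3(BJ)/def2-SVP that member stays lower in 55, gives way in 1, and the call is too close in 6; this pair was itself counted.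

If the pair is a new one of this class, the difference at B3LYP-D3(BJ)/def2-SVP can be put equal to the one at B3LYP/def2-SVP, a rule that is off by 1.8 kcal/mol or less eight times out of ten; in 55 of the 62 ranked pairs the lower member stays the same; single reaction energies are shifted at least twice as much, 6.9 kcal/mol against 1.0 kcal/mol in the median; what is measured is the change of level, not the error of either level.

This pair's own difference changes by 1.2 kcal/mol between the two settings, within the rule's 1.8 kcal/mol; the ranking that can be given at B3LYP/def2-SVP, with the acetyl member lower, is too close to call at B3LYP-D3(BJ)/def2-SVP.

How often such an estimate holds was counted on some computed cases of the class; for further cases it may hold less often.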